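`O=[C:1]1[CH2:7][C:2](c2ccco2)=[CH:5][C@H:6](c2ccccc2)[O:9]1`

A phenyl group sits on C6, and a furan ring sits on C2, attached through the ring carbon next to its oxygen. The reactant `O=[C:1]1[CH2:7][C:2](c2ccco2)=[CH:5][C@H:6](c2ccccc2)[O:9]1` is a six-membered ring of five carbons and one oxygen, with the ring atoms in the order C1, C7, C2, C5, C6, O9. C1 is a carbonyl carbon: it carries an oxygen outside the ring and is joined to the ring oxygen O9, so the ring contains an ester group. C7 is a methylene group between this carbonyl carbon and C2. C2 is joined to C5 by the one carbon-carbon double bond of the ring, and C5 carries one hydrogen. C6 carries one hydrogen, the phenyl group and O9, and it is the stereogenic centre of the reactant as drawn. With its atoms labelled, the whole change reads `O=[C:1]1[CH2:7][C:2](c2ccco2)=[CH:5][C@H:6](c2ccccc2)[O:9]1>>O=[C:1]=[O:9].c1ccc(/[CH:6]=[CH:5]\[C:2](c2ccco2)=[CH2:7])cc1`.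

The ring opens at two places: C7-C1 breaks and C6-O9 breaks. C1 leaves with its two oxygens as carbon dioxide, `O=[C:1]=[O:9]`, in which O9-C1 rises to a double bond. In the same step, C7-C2 rises to a double bond, C5-C6 rises to a double bond, and C2-C5 drops to a single bond. The carbons C7, C2, C5 and C6 remain as one open chain, the diene `[CH2:7]=[C:2](/[CH:5]=[CH:6]\c1ccccc1)c1ccco1`. C7 is now its methylene end. The furan ring stays on C2, an inner carbon of the chain next to that methylene end. The phenyl group stays on C6, at the other end of the chain, and C5 and C6 each keep their hydrogen.

As drawn, this reaction is a retro-hetero-Diels-Alder loss of carbon dioxide from a 3,6-dihydro-2-pyranone to a diene; a card of that class is counted over 55 such reactions that we have computed ourselves, each with a path that joins its two ends; all of them are computed here along the path that forms the new stereogenic double bond in the (Z) form, and start from a 3,6-dihydro-2-pyranone with groups at position 6 and on the double bond. A barrier counts from the minimum at the reactant end of the path; all energies are electronic, at ωB97M-V/def2-TZVP//B3LYP-D3(BJ)/def2-SVP in the gas phase. The card's barriers have a median of 46.4 kcal/mol; eight of ten lie between 42.1 kcal/mol and 50.2 kcal/mol. The card's test on itself: each member is left out in turn and given the median of the others; the mean absolute error is 2.9 kcal/mol, and 31% of the estimates lie within two kcal/mol. This reaction's own estimate, made without it, is 46.5 kcal/mol. The calculation gives a barrier of 43.0 kcal/mol. This barrier lies inside the span in which eight of ten of the card's barriers lie. The estimate missed by 3.5 kcal/mol, too high; that is larger than the card's mean error of 2.9 kcal/mol. At the saddle point, for C7-C1 eight of ten of the card's reactions have 1.72 Å to 1.79 Å, the card estimates 1.76 Å, and the calculation gives 1.72 Å; for C6-O9 eight of ten of the card's reactions have 2.19 Å to 2.29 Å, the card estimates 2.25 Å, and the calculation gives 2.35 Å. Judged by how far the bond changes have come, the transition state is central.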